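Two bonds have to be made in `C[N-:1][N+:6]#[C:7]c1ccc(F)cc1.CS[C:2]#[C:5]C>>CS[c:2]1[c:7](-c2ccc(F)cc2)[n:6][n:1](C)[c:5]1C`: C7-C2 and N1-C5. The step drawn here, read from left to right, is a 1,3-dipolar cycloaddition of a nitrile imine to an alkyne. And what has to be broken? Let us read the drawing together. N1 carries a methyl group and the negative formal charge, N6 carries the positive one, and C7 carries the fluorophenyl ring. On the other molecule, C2 carries the methylthio group and C5 a methyl group. Nothing leaves: C7-N6 and C2-C5 stand as triple bonds on the left, and on the right both are bonds of a new five-membered ring.

We have a saddle point for this step, optimised at B3LYP-D3(BJ)/def2-SVP along with the minima on both sides, and at that saddle point the reacting atoms form a ring of five atoms. Every other level we use is a single point on those same structures. So let us put our questions on the board. How high is the barrier at the geometry's own level? What does each other level give on these structures? And by how much does each differ from the geometry's own level?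

Unless something else is named, an energy here is an electronic energy at B3LYP-D3(BJ)/def2-SVP in the gas phase and a barrier is counted from the separated molecules. For the saddle point the calculation gives a 4.1 kcal/mol barrier in electronic energy above the separated molecules at B3LYP-D3(BJ)/def2-SVP in the gas phase. Now we take the other levels by name, one after another. Next in line comes a 3.2 kcal/mol barrier in electronic energy above the separated molecules at B3LYP-D3(BJ)/6-31G(d)//B3LYP-D3(BJ)/def2-SVP in the gas phase. Turning to the other name on the board, we write down a 3.9 kcal/mol barrier in electronic energy above the separated molecules at PBE0-D3(BJ)/def2-SVP//B3LYP-D3(BJ)/def2-SVP in the gas phase. The remaining entry is a 6.4 kcal/mol barrier in electronic energy above the separated molecules at PBE0-D3(BJ)/def2-TZVP//B3LYP-D3(BJ)/def2-SVP in the gas phase.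

What about the two ends of the step, the separated reactants and the product? We start from the geometry's own level, with a reaction energy of -112.2 kcal/mol in electronic energy between the separate, relaxed molecules of the two sides at B3LYP-D3(BJ)/def2-SVP in the gas phase. In the same order, next stands a reaction energy of -111.7 kcal/mol in electronic energy between the separate, relaxed molecules of the two sides at B3LYP-D3(BJ)/6-31G(d)//B3LYP-D3(BJ)/def2-SVP in the gas phase. Then we have a reaction energy of -123.0 kcal/mol in electronic energy between the separate, relaxed molecules of the two sides at PBE0-D3(BJ)/def2-SVP//B3LYP-D3(BJ)/def2-SVP in the gas phase. The column closes with a reaction energy of -114.2 kcal/mol in electronic energy between the separate, relaxed molecules of the two sides at PBE0-D3(BJ)/def2-TZVP//B3LYP-D3(BJ)/def2-SVP in the gas phase.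

Now for our last question, the barriers level by level, in the same order as before. Set against B3LYP-D3(BJ)/def2-SVP, B3LYP-D3(BJ)/6-31G(d)//B3LYP-D3(BJ)/def2-SVP moves the barrier, counted from the separated molecules, by 0.9 kcal/mol: the two values count as about the same; both barriers are in electronic energy in the gas phase. What about the next level on the board? Set against B3LYP-D3(BJ)/def2-SVP, PBE0-D3(BJ)/def2-SVP//B3LYP-D3(BJ)/def2-SVP moves the barrier, counted from the separated molecules, by 0.2 kcal/mol: the two values count as about the same; both barriers are in electronic energy in the gas phase. And the remaining one? Set against B3LYP-D3(BJ)/def2-SVP, PBE0-D3(BJ)/def2-TZVP//B3LYP-D3(BJ)/def2-SVP raises the barrier, counted from the separated molecules, by 2.3 kcal/mol; both barriers are in electronic energy in the gas phase.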